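`[F:7][C:5][F:6].N#CC[C:1]#[C:2]C(F)(F)F`

The job is to make C5-C1 and C5-C2 and to take C1-C2 from a triple to a double bond, in `[F:7][C:5][F:6].N#CC[C:1]#[C:2]C(F)(F)F>>N#CC[C:1]1=[C:2](C(F)(F)F)[C@@:5]1([F:7])[F:6]`.

The step drawn here, read from left to right, is an addition of a singlet carbene to an alkyne (a cyclopropene forms).

On the left stand two molecules. The carbene is a single carbon, C5, with two fluorines on it, F6 and F7, and no other neighbour. Its partner is an open-chain alkyne whose triple bond joins C1 and C2. A methylene group sits on C1 and carries a cyano group; a trifluoromethyl group sits on C2. Neither alkyne carbon carries a hydrogen. On the right stands one molecule, `N#CC[C:1]1=[C:2](C(F)(F)F)[C:5]1([F:7])[F:6]`, with a three-membered ring made only of carbon atoms. C5 has two bonds on the left and four on the right, two of those four to F6 and F7 and the others to the ring carbons. C1 and C2 are the doubly bonded pair of the ring, and each has one substituent outside the ring.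

A reaction energy is the difference between the separate, relaxed molecules of the two sides; one set of geometries, optimised at B3LYP-D3(BJ)/def2-SVP, serves both levels; all energies are electronic energies in the gas phase.

The reaction energy of this step is -57.5 kcal/mol at B3LYP-D3(BJ)/def2-SVP, -51.1 kcal/mol at ωB97M-V/def2-TZVP: the reaction energy shifts by +6.4 kcal/mol.

Among the 239 steps counted for this class, shifts run from +5.0 kcal/mol to +7.3 kcal/mol in eight cases of ten, with a median of +6.1 kcal/mol; this step is among those counted and lies inside that span.

With a further step of this class in hand, its reaction energy at B3LYP-D3(BJ)/def2-SVP plus 6.1 kcal/mol stands for the one at ωB97M-V/def2-TZVP, allowing 1.2 kcal/mol (how far that span reaches from its median); such a margin covers the move from one level to the other and says nothing of the error left at the second.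

Applied to this step, the rule turns -57.5 kcal/mol into -51.4 kcal/mol (plus 6.1 kcal/mol); the value computed at ωB97M-V/def2-TZVP is -51.1 kcal/mol, 0.3 kcal/mol away, inside the margin.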